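In `C/[CH:9]=[CH:6]/C`, the methyl member, C9 and C6 each carry a methyl group. In `C/[CH:9]=[CH:6]/C(F)(F)F`, the trifluoromethyl member, C9 keeps its methyl group and C6 carries a trifluoromethyl group. Both alkenes meet the same peroxy acid, `C[C:3](=[O:8])[O:4][OH:5]`. The one change stands on a reacting atom: C6-O5 forms. C9-O5 and H5-O8 form as well, while O5-H5 and O5-O4 break.

What should such a group do to the barrier? The forecaster reasoned that the alkene would donate its pi electrons to the peroxide oxygen, and that the barrier would depend on how nucleophilic the double bond was. The forecaster argued that a methyl group would push electron density into the pi bond. It reasoned that a trifluoromethyl group on C6 would pull density out and leave a much poorer donor. The forecaster expected the methyl member to have the lower barrier, and it guessed the size of the gap too.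

Energies are given in electronic energy at ωB97M-V/def2-TZVP//B3LYP-D3(BJ)/def2-SVP in the gas phase, unless something else is named, and a barrier is counted from the separated molecules. As for the direction, the blind forecast that the methyl member would have the lower barrier holds: the barrier in electronic energy above the separated molecules at ωB97M-V/def2-TZVP//B3LYP-D3(BJ)/def2-SVP in the gas phase for the trifluoromethyl member, 27.2 kcal/mol, is higher than that for the methyl member, 21.4 kcal/mol. The blind forecast of 4.5 kcal/mol for the gap by which the methyl member would lie below the other, both barriers taken in electronic energy above the separated molecules at ωB97M-V/def2-TZVP//B3LYP-D3(BJ)/def2-SVP in the gas phase, came out 1.3 kcal/mol too small, which counts as a hit.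

How far apart do the two members stand? In the calculation, the barrier in electronic energy above the separated molecules at ωB97M-V/def2-TZVP//B3LYP-D3(BJ)/def2-SVP in the gas phase of the trifluoromethyl member lies 5.8 kcal/mol above that of the methyl member.

Where on the path does each transition state stand? The bond orders are of Wiberg's kind, in the IAO basis and the charges are IAO charges, at B3LYP-D3(BJ)/def2-SVP. The transition state is early in both members.

How do the two new carbon-oxygen bonds look there? Start at C6, where the group was changed: C6-O5 at the transition state of the trifluoromethyl member, 2.00 Å, is shorter than that bond at the transition state of the methyl member, 2.10 Å. At the other alkene carbon, the methyl member shows a C9-O5 distance of 2.07 Å at the transition state of the methyl member. In the trifluoromethyl member, C9-O5 at the transition state of the trifluoromethyl member, 2.04 Å, is longer than C6-O5, 2.00 Å.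

How evenly do these two bonds form? C9-O5 and C6-O5 are about equally far along at the transition state of the methyl member, and C6-O5 and C9-O5 are about equally far along at the transition state of the trifluoromethyl member.

What happens at the proton? H5 passes from O5 to O8. H5-O8 at the transition state of the methyl member, 1.62 Å, is longer than that bond at the transition state of the trifluoromethyl member, 1.53 Å. C6-O5 is further along than H5-O8 at the transition state of the methyl member, and C6-O5 is further along than H5-O8 at the transition state of the trifluoromethyl member.

What of the bonds that break, and of the peroxide atoms? The two members are about the same in the O5-H5 distance, the O5-O4 distance, the charge on O5, the charge on H5, the charge on O4 and the charge on O8, all at the transition state.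

What sits on the alkene carbons? The charge on C6 at the transition state of the methyl member, -0.03 e, is more positive than that at the transition state of the trifluoromethyl member, -0.11 e, and the charge on C9 at the transition state of the trifluoromethyl member, 0.01 e, is more positive than that at the transition state of the methyl member, -0.02 e.

Where does the step end? The reaction energy in electronic energy between the separate, relaxed molecules of the two sides at ωB97M-V/def2-TZVP//B3LYP-D3(BJ)/def2-SVP in the gas phase for the trifluoromethyl member, -49.3 kcal/mol, is higher than that for the methyl member, -52.1 kcal/mol.

Does the barrier go along with the C6-O5 distance at the transition state?

In this pair the lower barrier in electronic energy above the separated molecules at ωB97M-V/def2-TZVP//B3LYP-D3(BJ)/def2-SVP in the gas phase goes with the longer C6-O5 distance at the transition state.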